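Bonds to make and break in `C/[N+:5]([CH2-:6])=[CH:10]/[C:7](C)=[O:8].C[C:3]#[C:9]CC#N>>C[N:5]1[CH2:6][C:9](CC#N)=[C:3](C)[C@H:10]1[C:7](C)=[O:8]`: C10-C3 and C6-C9 form, C3-C9 drops to a double bond, and the carbon-nitrogen double bond of the left-hand molecule drops to a single bond.

The step drawn here, read from left to right, is a 1,3-dipolar cycloaddition of an azomethine ylide to an alkyne.

The ylide has N5 at its centre, and N5 bears a methyl group and the formal positive charge. One neighbour of N5 is C6, a methylene end with the formal negative charge. The other neighbour is C10, the carbon of the double bond, which bears one hydrogen and an acetyl group; C7 is the carbonyl carbon of that group and O8 its oxygen. The alkyne is unsymmetrical as drawn, and its two triple-bonded carbons are C3 and C9. C3 bears a methyl group. C9 bears a cyanomethyl group, a methylene carbon linked to the cyano group. Note the pairing: the methylene end of the ylide goes to the cyanomethyl-bearing carbon, and the acetyl-bearing end goes to the methyl-bearing carbon. What is new in the product is a neutral five-membered ring of N5, C6, C9, C3 and C10, in which C10 is a stereocentre as drawn, bonded to N5 and C3 and bearing its hydrogen and the acetyl group.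

Both barriers start from the separated molecules; B3LYP-D3(BJ)/def2-SVP is the level of geometries, harmonic frequencies and energies alike; the gases are ideal, 1 atm each, 298.15 K; in this class two molecules meet at the saddle point.

From electronic to Gibbs free energy a barrier adds three changes: zero-point energy, thermal enthalpy, and entropy times minus the temperature.

This step has an electronic barrier of 2.1 kcal/mol; in free energy it stands at 16.7 kcal/mol: a correction of +14.6 kcal/mol.

Two molecules become one unit at the saddle point, so free motion turns into vibration: the entropy term alone comes to +13.8 kcal/mol.

Among 209 steps of this class the correction runs from +11.9 kcal/mol to +15.4 kcal/mol in four cases of five, with +13.2 kcal/mol as its median; the step told here lies inside that range.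

Add 13.2 kcal/mol to a further step's electronic barrier to estimate its barrier in free energy; of the class's counted steps at least four in five lay within the margin, 2.2 kcal/mol.

2.1 kcal/mol plus 13.2 kcal/mol makes 15.3 kcal/mol; computed: 16.7 kcal/mol; the gap, 1.4 kcal/mol, lies inside the margin.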